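The question: which bonds change in the step `C[C:9](=O)[C:4](N)=O.C[CH2:1]C>>C[C:9](=O)[CH:1](C)C.N[CH:4]=O`, and where does its barrier stand among the steps of its class? As drawn, C9 is the ketone carbon of `C[C:9](=O)[C:4](N)=O`, carrying a methyl group and a carbonyl oxygen, and its neighbour C4 is an amide carbon, carrying an amino group and a carbonyl oxygen of its own; C1 is the central carbon of propane, `C[CH2:1]C`, carrying two methyl groups, H1 and one other hydrogen. The steps of one class all share one pattern of changing bonds between the same elements; in this step a carbon-carbon bond forms, a carbon-hydrogen bond forms, a carbon-carbon bond breaks and a carbon-hydrogen bond breaks; the members are steps that start from two molecules, taken from a public data set and computed anew. Membership goes by the changing bonds and by which of them share an atom, not by what else the molecules bear; the largest member has 10 non-hydrogen atoms. C4-C9 breaks, which parts the acetyl unit, C9 with its methyl group and oxygen, from the amide unit around C4. C1-H1 breaks at the central carbon of propane. H1-C4 forms, placing the hydrogen from propane on the amide carbon, and C1-C9 forms, joining the central carbon of propane to the ketone carbon. C1, H1, C4 and C9 form a ring of four atoms at the saddle point. The new bonds give `C[C:9](=O)[CH:1](C)C`, whose ketone carbon C9 now bears C1 with its two methyl groups, and `N[CH:4]=O`, whose carbon C4 now bears the former H1 in place of C9. On geometries from B3LYP-D3(BJ)/def2-SVP throughout: electronic energies in the gas phase, with barriers from the separated molecules. From B3LYP/def2-SVP to B3LYP-D3(BJ)/def2-SVP this step's barrier goes from 81.9 kcal/mol to 74.7 kcal/mol: by -7.2 kcal/mol. Eight of ten of the 86 steps of its class computed alike show a move between -6.9 kcal/mol and -4.4 kcal/mol, with a median of -5.7 kcal/mol: this step lies under the lower end of that span. For a next step of this class computed alike, add the class's median to its barrier at B3LYP/def2-SVP and allow 1.3 kcal/mol either way for the barrier at B3LYP-D3(BJ)/def2-SVP: in the class itself that held for eight of ten or more of the steps. For this step the sum of 81.9 kcal/mol and the median is 76.2 kcal/mol; the barrier at B3LYP-D3(BJ)/def2-SVP is 74.7 kcal/mol, 1.5 kcal/mol away, outside the allowance; without the median the distance is 7.2 kcal/mol. This step is one of the 86 steps counted.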